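The reactant `CC(NCN)C(O)O` carries its reacting atoms along one short chain, labelled as `C[CH:1]([NH:6][CH2:2]N)[CH:9](O)O`. C1 bears a methyl group, the amine nitrogen N6 and the carbon C9, which holds two hydroxyl groups and one hydrogen. N6 links C1 to C2, a methylene carbon that also carries a primary amino group; H2 is one of the hydrogens on C2. The products are `C[CH-:1]/[NH+:6]=[CH:2]/N`, drawn with a negative formal charge on C1 and a positive one on N6, and `O[CH2:9]O`. To get there, C9-C1 breaks, C2-H2 breaks and C9-H2 forms, so C9 leaves with its two hydroxyl groups and picks up the hydrogen that C2 gives away.

The forecaster reasoned that the two nitrogens next to C2 would make H2 ready to leave with its electron pair. It reasoned that C9, saturated as drawn, could not accept this hydrogen until the bond to C1 had loosened. The path should therefore run in two stages through one saddle point, in the forecaster's view, with the carbon-carbon stretch and charge separation expected to come ahead of the hydrogen migration. Within the migration, the forecaster expected the weakening of C2-H2 to come before the growth of C9-H2, since the nitrogen lone pairs were thought to push on that bond. The forecaster judged the charge-separated product pair to be costly and so expected a late transition state. The forecaster also thought that cutting a carbon-carbon bond while moving a hydrogen through a cramped cyclic arrangement should be expensive.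

Two conventions come ahead of the numbers: energies are given in electronic energy at B3LYP-D3(BJ)/def2-SVP in the gas phase, unless something else is named, and a barrier is counted from the minimum at the reactant end of the path. In addition, charges are IAO charges and bond orders are Wiberg bond orders in the IAO basis.

The place to look on the way up is the C9 end of the molecule, with its distances to C1 and to H2. In the calculation, 24% into the stretch of the path in which the bonds change, the electronic energy at B3LYP-D3(BJ)/def2-SVP in the gas phase stands at 49.0 kcal/mol above the minimum at the reactant end of the path; C9-H2 is 2.10 Å long (bond order 0.02), C9-C1 is 2.15 Å long (0.71), C2-H2 is 1.10 Å long (0.91).

What comes next is the position of the hydrogen between its two carbons at the top of the path. There the computed profile shows a barrier of 81.1 kcal/mol in electronic energy above the minimum at the reactant end of the path at B3LYP-D3(BJ)/def2-SVP in the gas phase. On the same geometries, the second treatment yields a barrier of 89.8 kcal/mol in electronic energy above the minimum at the reactant end of the path at ωB97M-V/def2-TZVP//B3LYP-D3(BJ)/def2-SVP in the gas phase. As to the height, the blind forecast of 48.0 kcal/mol for the barrier in electronic energy above the minimum at the reactant end of the path at B3LYP-D3(BJ)/def2-SVP in the gas phase lies 33.1 kcal/mol under the calculated value. The calculation locates the summit as follows: the transition state comes at 73% of the stretch of the path in which the bonds change. On the character of that summit, the blind forecast that the transition state would be late does not hold: judged by how far the bond changes have come, the transition state is central.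

How do the three bonds stand relative to one another? C9-C1 reaches half of its change at 65% of the stretch of the path in which the bonds change, and C2-H2 reaches half of its change at 74% of that stretch. For the new bond, C9-H2 reaches half of its change at 73% of that stretch. The blind forecast that C2-H2 would change before C9-H2 along the path stays open: the calculation does not settle it. Regarding the form of the path as a whole, the forecast that the path would run in two stages does not hold: the path has a single stage.

What remains is the product end, where the two fragments and the transferred hydrogen can be inspected: 100% into the stretch of the path in which the bonds change, the electronic energy at B3LYP-D3(BJ)/def2-SVP in the gas phase stands at 65.4 kcal/mol above the minimum at the reactant end of the path; C9-H2 is 1.08 Å long (bond order 0.88), C9-C1 is 2.76 Å long (0.03), C2-H2 is 1.87 Å long (0.06).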